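Let us look at today's molecule together, before anything changes. Here it is: `[H]/N=C(\C)C(C)(C)[C-]=[NH2+]`, and with labels on the atoms that matter, `[H]/[N:6]=[C:7](\C)[C:4](C)(C)[C-:1]=[NH2+:9]`. Read it from the left. N6 is an imine nitrogen carrying one hydrogen. It is double-bonded to C7, which also holds a methyl group. C7 is single-bonded to C4, a carbon with two methyl groups of its own and four carbon neighbours. The fourth of those neighbours is C1. C1 has just two neighbours, C4 and N9, and it bears a formal negative charge. It is double-bonded to N9, a nitrogen with two hydrogens and a formal positive charge.

Labels run through the whole chain; which of several like atoms carries a label into the next step is our convention and no finding. From the first structure to the last, by the labels: C1-C7 and C4-N6 are there at the end and were not at the start; C7-C4 was there at the start and is not at the end. Which step brings which of these changes? What molecule stands between the two steps, and how high is each barrier?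

Take the first step whole. In step 1 C1-C7 forms and C7-C4 breaks. What molecule does that give? This one: `[H]/N=C(\C)C(N)=C(C)C`, with labels `[H]/[N:6]=[C:7](\C)[C:1]([NH2:9])=[C:4](C)C`. Read off what has changed. The imine carbon C7, with its methyl group and N6, is now attached to C1 and not to C4. C4 keeps its two methyl groups. C1-C4 rises to a double bond and C1-N9 drops to a single bond. N9 is a plain amino group on C1, and both formal charges have gone from the drawing. No ring has opened or closed: the molecule is acyclic on both sides.

What does the saddle point look like? Three of the four reacting atoms, C1, C4 and C7, form a ring there, and N9 stands outside that ring. Before the numbers, a word on terms: by bond order is meant the Wiberg bond order in the IAO basis, by charge the IAO charge, at B3LYP-D3(BJ)/def2-SVP on the data set's geometries. How far apart are the carbons? The optimised structure has lengths of 1.77 Å for C1-C7 and 1.83 Å for C7-C4 at the saddle point of step 1. It also shows a C1-C7 bond order of 0.59 and a C7-C4 bond order of 0.54. For the two bonds that only change their order, the calculation finds a C1-N9 bond order of 1.34 and a C1-C4 bond order of 1.25.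

Now you need energies, and energies need a convention. All energies here are electronic energies, without zero-point or thermal corrections, at B3LYP-D3/TZVP in the gas phase; a barrier counts from the molecule before its step, optimised on its own. The RGD1 data set reports no path followed from any of these saddle points at a DFT level: it tied each to its reaction by a trained classifier; the energies, at B3LYP-D3/TZVP, are the set's; the bond orders and charges, at B3LYP-D3(BJ)/def2-SVP on its geometries, are ours. How high is the barrier? The climb comes out as a barrier of 32.1 kcal/mol for step 1. Beside it stands a reaction energy of -33.0 kcal/mol for step 1, and for the way back a reverse barrier of 65.1 kcal/mol for step 1.

On to the second step, whose reactant is the molecule you have just read. In step 2 C4-N6 forms. Look at where these two atoms stand in the drawing: N6 is double-bonded to C7, C7 is single-bonded to C1, and C1 is double-bonded to C4. A bond between the two outer atoms of that row closes a ring. The product is `CC1=C(N)C(C)(C)N1`, with labels `C[C:7]1=[C:1]([NH2:9])[C:4](C)(C)[NH:6]1`. Count the ring in that drawing: four atoms, one nitrogen and three carbons. C1-C4 drops to a single bond, C1-C7 rises to a double bond, and C7-N6 drops to a single bond. N6 keeps its hydrogen, C4 keeps its two methyl groups and has four single bonds, and the amino group with N9 stays on C1.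

At the saddle point the reacting atoms form a ring of four atoms. How far apart are C4 and N6 there? In the computed geometry you find a C4-N6 distance of 2.08 Å at the saddle point of step 2, with a C4-N6 bond order of 0.53. Around the rest of the ring stand a C1-C4 bond order of 1.20, a C1-C7 bond order of 1.44 and a C7-N6 bond order of 1.39. And the barrier? This step has a barrier of 45.6 kcal/mol for step 2. With it come a reaction energy of 18.0 kcal/mol for step 2 and a reverse barrier of 27.6 kcal/mol for step 2.

You have reached the last structure, and now the two steps can be set on one scale. We have joined these steps, which the data set holds as separate entries: one entry's product is the next entry's reactant, and its energies in the two entries agree within 0.05 kcal/mol. The numbers do not say that a molecule would take this road. How is a height on the common scale made? Watch it on the second step: the product of step 1 lies 33.0 kcal/mol below the starting molecule; step 2's barrier is 45.6 kcal/mol; so its saddle point lies 12.6 kcal/mol above the starting molecule. Where is the top? The highest point of this chain is the saddle point of step 1, 32.1 kcal/mol above the starting molecule. Where does this road finish? This chain ends 15.0 kcal/mol below the starting molecule. Which step has the largest barrier? Step 2 has the largest barrier, 45.6 kcal/mol, which is also the largest rise to any later saddle point: judged by electronic energy, it is the slowest step of this chain. Keep two ideas apart as you leave: the slowest step of this chain is not its highest point: step 2 has the largest barrier, and the highest point is the saddle point of step 1.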